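`CCC/[N:8]=[CH:7]/[CH:1]=[CH:3]\[O:4][C:6](C)=O`

Notes to self on this step. As drawn, the acetyl group sits on O4, and O4 sits on C3. C3 is double-bonded to C1, C1 is joined to C7, and C7 is double-bonded to N8, which carries the propyl chain. The acetyl carbon is C6.

The reaction: `CCC/[N:8]=[CH:7]/[CH:1]=[CH:3]\[O:4][C:6](C)=O>>CCC[N:8](/[CH:7]=[CH:1]\[CH:3]=[O:4])[C:6](C)=O`

The step drawn here, read from left to right, is a 1,5-shift of an acyl group from oxygen to nitrogen.

Reading the two sides: N8-C6 forms and O4-C6 breaks. C7-C1 rises to a double bond and C3-O4 rises to a double bond. N8-C7 drops to a single bond and C1-C3 drops to a single bond.

The forecaster reasoned that an acyl carbon would accept a nucleophile readily. It thought the cyclic arrangement would supply the geometry for free. The forecaster argued that the imine lone pair would be only a modest nucleophile. It reasoned that the ester carbonyl would have to bend out of conjugation with O4. It mistakenly thought the chain would also have to rehybridize at several centers at once, though C3, C1, C7 and N8 keep their hybridization as the double bonds shift.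

For the energy of the step, the forecaster expected a downhill reaction. It reasoned that an amide would gain more from nitrogen donation than an ester would gain from oxygen. It judged that a carbon-oxygen double bond at C3 would be stronger than the carbon-nitrogen double bond it replaces. Conjugation from nitrogen through C7 and C1 to O4 should stabilize the product further. Some lost delocalization in the enol ester should count against all this.

For the energies from here on, energies are given in electronic energy at ωB97M-V/def2-TZVP//B3LYP-D3(BJ)/def2-SVP in the gas phase, unless something else is named, and a barrier is counted from the reactant at its lowest located minimum.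

The calculation arrives at a 14.0 kcal/mol barrier in electronic energy above the reactant at its lowest located minimum at ωB97M-V/def2-TZVP//B3LYP-D3(BJ)/def2-SVP in the gas phase. The blind forecast of 28.0 kcal/mol for the barrier in electronic energy above the reactant at its lowest located minimum at ωB97M-V/def2-TZVP//B3LYP-D3(BJ)/def2-SVP in the gas phase came out 14.0 kcal/mol too high.

The path has a starting point of its own, and there the calculation has a 10.5 kcal/mol barrier in electronic energy above the minimum at the reactant end of the path at ωB97M-V/def2-TZVP//B3LYP-D3(BJ)/def2-SVP in the gas phase.

Now the same geometries at other levels: the barrier in electronic energy above the reactant at its lowest located minimum in the gas phase, always with the saddle point and the minima on both sides as optimised at B3LYP-D3(BJ)/def2-SVP, comes to 10.9 kcal/mol at B3LYP-D3(BJ)/def2-SVP, 13.8 kcal/mol at M06-2X/6-31G(d), 10.1 kcal/mol at PBE0-D3(BJ)/def2-SVP and 14.0 kcal/mol at ωB97M-V/def2-TZVP. In electronic energy in the gas phase, the change from B3LYP-D3(BJ)/def2-SVP to M06-2X/6-31G(d)//B3LYP-D3(BJ)/def2-SVP raises the barrier, counted from the reactant at its lowest located minimum, by 2.9 kcal/mol. In electronic energy in the gas phase, the change from B3LYP-D3(BJ)/def2-SVP to PBE0-D3(BJ)/def2-SVP//B3LYP-D3(BJ)/def2-SVP moves the barrier, counted from the reactant at its lowest located minimum, by 0.8 kcal/mol, which counts as about the same.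

Last, where the step leads. The step carries a -3.0 kcal/mol reaction energy in electronic energy between the minima at the two ends of the path at ωB97M-V/def2-TZVP//B3LYP-D3(BJ)/def2-SVP in the gas phase. Its ends also show a -4.5 kcal/mol reaction energy in electronic energy between the minima at the two ends of the path at B3LYP-D3(BJ)/def2-SVP in the gas phase. The final count lands on a -4.7 kcal/mol reaction energy in electronic energy between the separate, relaxed molecules of the two sides at ωB97M-V/def2-TZVP//B3LYP-D3(BJ)/def2-SVP in the gas phase. The blind forecast of -15.0 kcal/mol for the reaction energy in electronic energy between the separate, relaxed molecules of the two sides at ωB97M-V/def2-TZVP//B3LYP-D3(BJ)/def2-SVP in the gas phase came out 10.3 kcal/mol too low.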